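Student: When the peracid hands its oxygen to this alkene, how does the path run, and where does its top lie?

Start with what is drawn. The alkene partner is `CO/[CH:1]=[CH:6]/C=O`. C1 bears a methoxy group, and its neighbour C6 bears a formyl group. The other partner is `C[C:7](=[O:4])[O:10][OH:5]`. There O5 is the outer oxygen of the peroxide unit. It carries H5 and is joined to O10, which is in turn joined to the carbonyl carbon C7, and O4 is the carbonyl oxygen on C7. The products are the epoxide `CO[C@H:1]1[O:5][C@@H:6]1C=O` and the acid `C[C:7](=[O:10])[OH:4]`. So O5 has to end up in a three-membered ring. C1-O5 forms and C6-O5 forms. O5-O10 breaks and O5-H5 breaks. H5-O4 forms, which leaves the proton on the former carbonyl oxygen.

A forecast made from the structures alone went as follows. The forecaster pictured all these changes coupled in a single cyclic arrangement, so it expected no intermediate on the way. The forecaster thought that the methoxy group would feed electron density into the double bond, while the formyl group would pull density out. It reasoned that the donor should outweigh the acceptor, and so it expected the alkene to be moderately reactive toward the peracid. The forecaster reasoned that bonding O5 to C6 would put positive character on C1, where the methoxy oxygen could stabilise it. Bonding to C1 would, in the forecaster's view, put that charge beside the formyl group. The forecaster judged that the oxygen transfer would be partly advanced at the top of the path.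

Now to the calculation, with two conventions fixed at the outset. On energies, what follows is electronic energy at B3LYP-D3(BJ)/def2-SVP in the gas phase wherever nothing else is named, with each barrier counted from the complex of the two partners. On the bonds, by bond order is meant the Wiberg bond order in the IAO basis, by charge the IAO charge.

Where is the top of the path? In the calculation, the transition state comes at 32% of the stretch of the path in which the bonds change. Its height comes out as a barrier of 21.5 kcal/mol in electronic energy above the complex of the two partners at B3LYP-D3(BJ)/def2-SVP in the gas phase. On the same geometry the second method yields a barrier of 31.6 kcal/mol in electronic energy above the complex of the two partners at ωB97M-V/def2-TZVP//B3LYP-D3(BJ)/def2-SVP in the gas phase. As for the height, the blind forecast of 14.0 kcal/mol for the barrier in electronic energy above the complex of the two partners at B3LYP-D3(BJ)/def2-SVP in the gas phase lies 7.5 kcal/mol under the calculated value. On the location of the top, the blind forecast that the transition state would be central does not hold: judged by how far the bond changes have come, the transition state is early.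

Walk on past the top and look at the peroxide link and at the two carbon-oxygen contacts, then at where the proton sits between its two oxygens: 51% into the stretch of the path in which the bonds change, the electronic energy at B3LYP-D3(BJ)/def2-SVP in the gas phase stands at 14.4 kcal/mol above the complex of the two partners; C1-O5 is 2.22 Å long (bond order 0.23), C6-O5 is 1.56 Å long (0.78), H5-O4 is 1.49 Å long (0.25), O5-H5 is 1.08 Å long (0.61), O5-O10 is 2.16 Å long (0.15).

Which of the two ring bonds has the other waiting? The blind forecast that C6-O5 would change before C1-O5 along the path holds: along the path C1-O5 lags behind C6-O5. The proton has its own timing, and along the path H5-O4 and O5-H5 change together.

Does the path pause anywhere between the two ends? The blind forecast that the path would run in one stage holds: the path has a single stage.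

What remains is the product end. Look there at the ring contact to C1, at the proton on O4, and at the distance between the two former peroxide oxygens: 99% into the stretch of the path in which the bonds change, the electronic energy at B3LYP-D3(BJ)/def2-SVP in the gas phase stands at 24.8 kcal/mol below the complex of the two partners; C1-O5 is 1.65 Å long (bond order 0.73), C6-O5 is 1.41 Å long (0.92), H5-O4 is 0.99 Å long (0.72), O5-H5 is 1.63 Å long (0.13), O5-O10 is 2.59 Å long (0.01).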